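Which bonds have to be made and broken, and between which labelled atoms, in the step `Fc1c(F)c(F)c([C:2]#[N+:9][S-:7])c(F)c1F.CC(C)(C)[C:8]#[CH:3]>>CC(C)(C)[c:8]1[s:7][n:9][c:2](-c2c(F)c(F)c(F)c(F)c2F)[cH:3]1`?

As drawn, from left to right, this step is a 1,3-dipolar cycloaddition of a nitrile sulfide to an alkyne.

Two bonds form: C2-C3 and S7-C8. No bond is drawn as broken outright. C2-N9 and C3-C8, each drawn triple on the left, are ring bonds on the right, and each is a double bond in a Kekulé drawing of the product.

The left side holds two molecules. One is the nitrile sulfide, in which C2 is triple-bonded to N9 and N9 is singly bonded to S7. Its drawing carries a formal positive charge on N9 and a formal negative charge on S7. C2 bears a pentafluorophenyl group, a benzene ring with fluorine on each of the five carbons beyond the point of attachment. The other molecule is a terminal alkyne, with C3 bearing one hydrogen and C8 bearing a tert-butyl group.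

The right side holds one molecule, an isothiazole. This is a five-membered ring of three carbons, one nitrogen and one sulfur, and its drawing carries no formal charges. Of the two alkyne carbons, C3, with its hydrogen, is bonded to C2, the carbon bearing the pentafluorophenyl group. C8, with its tert-butyl group, is bonded to S7.

A reaction energy is the difference between the separate, relaxed molecules of the two sides; all energies are electronic energies in the gas phase; both levels are run on one set of geometries, from B3LYP-D3(BJ)/def2-SVP.

From B3LYP-D3(BJ)/def2-SVP to B3LYP-D3(BJ)/def2-TZVP this step's reaction energy goes from -81.9 kcal/mol to -78.8 kcal/mol: a shift of +3.1 kcal/mol.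

For this class (396 counted steps), shifts run from +1.8 kcal/mol to +4.3 kcal/mol in eight cases of ten, with a median of +3.0 kcal/mol; among those counted, this step lies inside that span.

For a further step of this class, the reaction energy at B3LYP-D3(BJ)/def2-TZVP is estimated as the one at B3LYP-D3(BJ)/def2-SVP plus 3.0 kcal/mol, with a margin of 1.3 kcal/mol, as far as that span reaches from the median; the margin is on the shift between the two levels alone, not on how accurate either level is.

For this step the rule yields -81.9 kcal/mol plus 3.0 kcal/mol, that is -78.9 kcal/mol, where B3LYP-D3(BJ)/def2-TZVP gives -78.8 kcal/mol; the difference, 0.1 kcal/mol, is inside the margin. For steps of this kind the more reliable ωB97M-V/def2-TZVP puts the reaction energy about 9 kcal/mol lower than B3LYP-D3(BJ)/def2-TZVP does, which would make it about -88 kcal/mol for this step.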